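`C[BH-:3](C)/[O+:1]=[CH:5]/Cc1cccc(C#N)c1`

Read the left side of the drawing: boron B3 carries two methyl groups and the hydrogen H3, and carbon C5 carries a methylene link out to a benzene ring, which has a cyano group meta to that link: `C[BH-:3](C)/[O+:1]=[CH:5]/Cc1cccc(C#N)c1>>C[B:3](C)[O:1][CH2:5]Cc1cccc(C#N)c1`. The step drawn here, read from left to right, is a hydride shift from boron to carbon in the Lewis adduct of a borane and a carbonyl compound.

The left side is one molecule, an aldehyde whose oxygen O1 is tied to dimethylborane. O1 is drawn with a formal positive charge and B3 with a formal negative charge. B3 has four bonds, O1 is double-bonded to C5, and C5 has one hydrogen of its own. The right side is also one molecule, and it has no formal charge anywhere: B3 and O1 are both neutral as drawn, and B3 has three bonds. O1 now links boron to a two-carbon chain that ends at the ring. The new bond is H3-C5. It gives C5 a second hydrogen, so the old aldehyde carbon is now a methylene group. The bond that is gone is B3-H3. H3 starts on B3 and ends on C5, two atoms joined only through O1 on both sides of the drawing. C5-O1 drops to a single bond.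

In this class one molecule becomes another; both reaction energies are differences between the reactant and the product, each at its lowest located minimum, product side less reactant side; geometries, harmonic frequencies and energies are all computed at B3LYP-D3(BJ)/def2-SVP in the gas phase; each species counts as an ideal gas at 1 atm, 298.15 K. The electronic reaction energy of this step, -49.6 kcal/mol, becomes -46.0 kcal/mol in free energy: the correction amounts to +3.6 kcal/mol. The number of molecules stays the same, so translation and nearly all rotation carry over: the entropy term alone comes to +1.3 kcal/mol; the rest of the correction, +2.3 kcal/mol, is zero-point energy and thermal enthalpy. Class aside, over 14,077 computed steps in which one molecule becomes another, none larger than 26 non-hydrogen atoms, the median of the corrections is 0.0 kcal/mol and four in five fall between -1.7 kcal/mol and +2.8 kcal/mol; for a step whose class is not counted, that gives: the electronic reaction energy as it stands, margin 2.8 kcal/mol. Within the class, over 253 counted steps, the correction has its median at +2.8 kcal/mol; +1.7 kcal/mol to +3.7 kcal/mol holds four of five; this step's own correction lies inside that range. The reaction energy in free energy of a further step of this class is estimated by its electronic reaction energy plus 2.8 kcal/mol, the margin being 1.1 kcal/mol, that range's farthest reach from its median; a margin here is on the correction alone, not on the reaction energy's own accuracy. This step by the coarser rule: -49.6 kcal/mol unchanged, against -46.0 kcal/mol from the calculation, a gap of 3.6 kcal/mol, outside that rule's margin of 2.8 kcal/mol. By the class's rule the estimate is -49.6 kcal/mol plus 2.8 kcal/mol, or -46.8 kcal/mol: a gap of 0.8 kcal/mol to the computed -46.0 kcal/mol, inside that rule's margin of 1.1 kcal/mol; here the class's rule comes nearer.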